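The groups at the reacting atoms can be read off the drawing: `COc1ccc(-[c:1]2[n:8][n:3][cH:6][n:2][n:4]2)cc1.C[C:11]#[CH:5]>>COc1ccc([C@@:1]23[N:8]=[N:3][C@@H:6]([N:2]=[N:4]2)[CH:5]=[C:11]3C)cc1`. The step drawn here, read from left to right, is a Diels-Alder reaction of an azine with an alkyne. The azine is a tetrazine, a six-membered ring of two carbons and four nitrogens, in the order C1, N8, N3, C6, N2, N4. C1 carries a phenyl ring with a methoxy group para to the point of attachment, and C6 carries a hydrogen. Each of these carbons has two ring nitrogens as neighbours: N8 and N4 at C1, N3 and N2 at C6. The alkyne is propyne, whose triple bond joins C11, which bears a methyl group, to C5, which bears a hydrogen. Two bonds form: C1-C11 joins the aryl-bearing carbon to the methyl-bearing alkyne carbon, and C6-C5 joins the two hydrogen-bearing carbons. C11-C5 drops to a double bond. C1-N4, C1-N8, N2-C6 and N3-C6 drop to single bonds, and N4-N2 and N8-N3 rise to double bonds. What is new in the product is a bicyclic skeleton: C1 and C6 are its bridgeheads, linked by the bridges N8-N3, N4-N2 and C11-C5. C1 now bears the aryl group, N8, N4 and C11; C6 bears its hydrogen, N3, N2 and C5. The two barriers told here count from the separated molecules; in this class two molecules meet at the saddle point; all at B3LYP-D3(BJ)/def2-SVP in the gas phase, the geometries and harmonic frequencies too. To the electronic barrier is added the change in zero-point energy, the energy that a molecule's vibrations keep even at absolute zero. With zero-point energy the barrier of this step reads 15.0 kcal/mol, in electronic energy 13.9 kcal/mol: they differ by the correction, +1.1 kcal/mol. In the 182 steps counted for this class the median correction is +1.1 kcal/mol, four in five from +0.8 kcal/mol to +1.5 kcal/mol; this step's correction lies inside that range. Expect a further step's barrier with zero-point energy to be its electronic barrier plus 1.1 kcal/mol, with a margin of 0.4 kcal/mol, as in at least four of five counted steps of the class. For this step the sum is 15.0 kcal/mol, the computed barrier 15.0 kcal/mol: a gap of 0.0 kcal/mol, inside the margin.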